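`Cl[C:7](=[CH2:4])[CH:3]=[O:8].CCO[CH:5]=[CH2:9]`

Look at the two molecules as drawn, and you can start with the groups on and next to the reacting atoms. Chlorine sits on C7, which stands next to the methylene end C4 and the aldehyde carbon C3, and C3 carries the oxygen O8. On the other partner, an ethoxy group sits on C5, and its neighbour C9 is a methylene end. Here is the step as drawn: `Cl[C:7](=[CH2:4])[CH:3]=[O:8].CCO[CH:5]=[CH2:9]>>CCO[C@@H:5]1[O:8][CH:3]=[C:7](Cl)[CH2:4][CH2:9]1`. As drawn, from left to right, this step is a hetero-Diels-Alder reaction of a heterodiene with an alkene.

What are the two molecules? One is alpha-chloroacrolein, whose chain of O8, C3, C7 and C4 is the heterodiene. The other is ethyl vinyl ether, and C5 and C9 are the carbons of its alkene. Which bonds change? C4-C9 forms and joins the two methylene ends. O8-C5 forms and joins the aldehyde oxygen to the carbon with the ethoxy group. C3-O8, C4-C7 and C9-C5 each drop to a single bond, and C7-C3 rises to a double bond. What do you find new in the product, `CCO[C@H:5]1[CH2:9][CH2:4][C:7](Cl)=[CH:3][O:8]1`? It has a six-membered ring with one oxygen: O8 links C3 to C5, C5 bears the ethoxy group and a hydrogen, and C4 and C9 are neighbouring methylene groups.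

In this class two molecules meet at the saddle point; level, geometries and harmonic frequencies: B3LYP-D3(BJ)/def2-SVP; ideal gases, 298.15 K, 1 atm each; barriers count from the separated molecules. A Gibbs free energy of activation adds to the electronic barrier the changes in zero-point energy, thermal enthalpy and, times minus the temperature, entropy. In free energy the barrier of this step reads 23.3 kcal/mol, in electronic energy 8.9 kcal/mol: they differ by the correction, +14.4 kcal/mol. The entropy term alone comes to +13.2 kcal/mol: at the saddle point two molecules move as one unit, and free motion has turned into vibration. 153 of this class's steps give a median correction of +14.6 kcal/mol; their middle four fifths span +13.8 kcal/mol to +15.5 kcal/mol; the step told here lies inside that range. On a further step of the class add 14.6 kcal/mol to the electronic barrier and keep a margin of 0.9 kcal/mol: that held in at least four of five counted steps. This step's own sum, 23.5 kcal/mol, misses the computed 23.3 kcal/mol by 0.2 kcal/mol: inside the margin. On the same geometries the more reliable ωB97M-V/def2-TZVP gives this step an electronic barrier of 16.5 kcal/mol.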